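The reaction as drawn, with labels on the atoms whose bonds change, is `C[CH:1]=[O:2].N[CH:3]=O>>C[CH:1]([OH:2])[C:3](N)=O`. In this step a carbon-carbon bond forms, a hydrogen-oxygen bond forms, a carbon-hydrogen bond breaks and a carbon-oxygen double bond becomes a single bond; the steps of its class, steps that start from two molecules, taken from a public data set and computed anew, all share this pattern of bonds between the same elements. Of a structure only the changing bonds, and which of them have an atom in common, decide on membership; 10 non-hydrogen atoms is the largest member's size.

C1-C3 and O2-H3 are the two bonds to be made, and C3-H3 is the one to be broken. The two molecules are acetaldehyde and formamide, both neutral as drawn. In acetaldehyde C1 is the carbonyl carbon, double-bonded to O2, and it carries a methyl group and one hydrogen. In formamide C3 is the carbonyl carbon: it carries an amino group, its carbonyl oxygen and H3, the only hydrogen on that carbon. As drawn, C3 ends up on C1 and H3 ends up on O2, and C1-O2 drops to a single bond. At the saddle point C1, C3, H3 and O2 form a ring of four atoms. The product is lactamide, a neutral chain of three carbons. Its C1 now holds four different groups: the methyl group, its hydrogen, the hydroxyl group made of O2 and the former H3, and the amide carbon C3. C3 now bears C1, the amino group and the carbonyl oxygen, and it has no hydrogen left on it.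

In this class two molecules meet at the saddle point; level, geometries and harmonic frequencies: B3LYP-D3(BJ)/def2-SVP; ideal gases, 298.15 K, 1 atm each; barriers count from the separated molecules. From electronic to Gibbs free energy a barrier adds three changes: zero-point energy, thermal enthalpy, and entropy times minus the temperature. +10.3 kcal/mol: that is the correction of this step, whose barrier is 73.1 kcal/mol in electronic energy and 83.4 kcal/mol in free energy. +12.0 kcal/mol is the entropy term by itself: where two molecules moved and turned freely, one unit does so at the saddle point, and the rest has become vibration. Four in five of 86 counted steps of the class show a correction from +7.4 kcal/mol to +10.7 kcal/mol, median +9.3 kcal/mol; this step's correction lies inside that range. The rule to carry over: electronic barrier plus 9.3 kcal/mol gives the barrier in free energy, within 1.9 kcal/mol for at least four in five counted steps. 73.1 kcal/mol plus 9.3 kcal/mol makes 82.4 kcal/mol; computed: 83.4 kcal/mol; the gap, 1.0 kcal/mol, lies inside the margin.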